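Start with the bonds in `FC(F)[N+:8]([CH-:6][CH:7]=[CH2:2])=[CH2:3]>>FC(F)[N:8]1[CH:6]=[CH:7][CH2:2][CH2:3]1`. You can read them straight off the drawing: one bond forms, C3-C2, and no bond breaks. Around that new bond, N8-C3 drops to a single bond, C7-C2 drops to a single bond, and C6-C7 rises to a double bond. The step drawn here, read from left to right, is a 1,5-electrocyclisation of a C-vinyl azomethine ylide.

What sits on the reacting atoms? C3 and C2 are both methylene ends. C3 is bonded to N8, which carries the difluoromethyl group and the formal positive charge, while C6 carries the formal negative charge. Follow the chain from C2 through C7, C6 and N8 to C3, and you see that joining its two ends closes a ring of five atoms.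

So here are your questions. How close are the two methylene ends at the saddle point? How far have the other bonds changed by then? How high is the climb, and where does the step end?

Take the distance. The calculation places the two ends with C3-C2 at 2.53 Å at the transition state, against C3-C2 at 1.55 Å at the product end of the path.

For what comes next, the charges are IAO charges and the bond orders are of Wiberg's kind, in the IAO basis, at B3LYP-D3(BJ)/def2-SVP. The new bond stands at a C3-C2 bond order of 0.44 at the transition state, and C3-C2 has covered 30% of the way to its product bond order. What about the bonds around it? You find an N8-C3 bond order of 1.26, a C6-C7 bond order of 1.49 and a C7-C2 bond order of 1.48.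

What happens to the charge on the two carbons being joined? You begin with -0.32 e on C3 at the reactant end of the path and -0.34 e on C2. Next to those stand -0.28 e on C3 at the transition state and -0.32 e on C2.

Where does that put the saddle point between the two ends of the path? This is an early transition state. Does the path pause anywhere on the way? The path runs in one stage.

Now for the energies. Barriers are counted from the reactant at its lowest located minimum; unless something else is named they are given in free energy (low modes after Grimme, 1 atm), in the gas phase, at ωB97M-V/def2-TZVP//B3LYP-D3(BJ)/def2-SVP. The calculation gives a barrier of 7.0 kcal/mol in free energy (low modes after Grimme, 1 atm) above the reactant at its lowest located minimum at ωB97M-V/def2-TZVP//B3LYP-D3(BJ)/def2-SVP in the gas phase. The step closes with a reaction energy in free energy (low modes after Grimme, 1 atm) between the separate, relaxed molecules of the two sides at ωB97M-V/def2-TZVP//B3LYP-D3(BJ)/def2-SVP in the gas phase that comes to -50.9 kcal/mol.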